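How high is the barrier when this ring leaves its chair? Start from the drawing: `c12c(c(ccc1)-c1nn[c:9]([cH:11]c1-c1ccncc1)[N:8]1[CH2:3][C@H:6]([CH2:1]c3ccccc3)[N:7]([C:2](=[O:10])CO)[CH2:4][CH2:5]1)cccc2`. The moving part is the saturated ring C4-C5-N8-C3-C6-N7, whose nitrogens are N7 and N8. The step is a piperazine ring leaving its chair. Reading outward from that ring, N7 carries the hydroxyacetyl group through the C2-N7 bond, with O10 on C2 as the carbonyl oxygen, and N8 carries the diazine ring through the N8-C9 bond. That diazine ring bears a naphthyl and a pyridyl group on its far side, and C6 carries the benzyl group through C1. C1 on C6 is equatorial in the starting chair. A note on method comes first. A neural network potential named OrbMol v2 provided the geometries and energies.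

Working blind from the drawing and the motion, the forecaster took N7 as the key atom: as an amide nitrogen it was nearly planar, and N8 was flattened too by conjugation into the electron-poor diazine ring. With both nitrogens flattened, the chair looked less puckered and already torsionally strained, and leaving it seemed cheaper than in cyclohexane. The forecaster gave C1 the largest role, reasoning that the equatorial benzyl carbon lay almost in the amide plane and pressed against O10 or the C2 substituent, which strained the starting chair. Twisting the ring was thought to swing C1 out of that plane, easing the end point and the barrier a little as well. Against that, the passage needed eclipsing about the C3-C6 and C4-C5 bonds while the amide and aryl conjugation held, and with these nitrogens able to pyramidalise only a little, the barrier was judged to stay substantial. The hydroxyl group was taken as a spectator keeping its contact with O10, and the naphthyl and pyridyl groups as too remote to matter, with perhaps some dispersion contact for the benzyl ring in the twist-boat. The forecaster therefore committed to a substantial barrier and a twist-boat somewhat above the start.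

Now for what the calculation gave. The two minima are a chair and a twist-boat. The scale is gas-phase electronic energy, from the starting minimum, unless noted. The path passes through a saddle point 3.7 kcal/mol above the start in electronic energy. The path started from a single initial conformer. On the barrier in electronic energy the forecaster said 9.5 kcal/mol, which is 5.8 kcal/mol too high. Adding thermal terms gives a free energy barrier of 4.1 kcal/mol at 298 K (low modes after Grimme). Geometry comes next, the ring first and then the two bonds leaving it. The ring's puckering amplitude is 0.56 Å in the chair, 0.62 Å at the transition state and 0.79 Å in the twist-boat. The tilt about C2-N7, counted from flat, is about 25° in the transition structure. The twist about N8-C9 (zero when flat) is about 0° at the saddle. Then comes the end of the path. Counted from the start, the final form is 2.9 kcal/mol lower in electronic energy. The guess for end minus start in electronic energy, 3.5 kcal/mol, lay 6.4 kcal/mol too high. The other chair lies beyond this step and was not computed. In free energy at 298 K the end lies at -1.4 kcal/mol against the start. The twist-boat faces a barrier of 6.6 kcal/mol in electronic energy for the way back. One last note for these pages. The potential approximates ωB97M-V with def2-TZVPD.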